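I start at the reactant end of the path, with every bond as drawn on the left. Here is the whole step: `[CH:1]#[N+:8][NH-:2].C/[CH:4]=[CH:5]\[N+](=O)[O-]>>C[C@@H:4]1[NH:2][N:8]=[CH:1][C@@H:5]1[N+](=O)[O-]`.

I read the left side first. `[CH:1]#[N+:8][NH-:2]` is a chain of three atoms: C1, N8, N2. C1 carries one hydrogen and is drawn with a triple bond to N8. N8 bears the formal plus charge. N2 carries one hydrogen and bears the formal minus charge. So the chain has two ends, C1 and N2. The other molecule is `C/[CH:4]=[CH:5]\[N+](=O)[O-]`. C4 and C5 are joined by a double bond. C4 carries the methyl group. C5 carries the nitro group.

Now the right side: `C[C@@H:4]1[NH:2][N:8]=[CH:1][C@@H:5]1[N+](=O)[O-]`. I walk round it atom by atom: C1, C5, C4, N2, N8, and back to C1. The product holds a ring of five atoms. Each end of the chain has taken one carbon of the other molecule: C1 is joined to C5, and N2 is joined to C4. The formal charges on N8 and N2 are gone on the right. The nitro group keeps its own.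

That settles the bookkeeping. Two bonds form: C1-C5 and N2-C4. C5-C4 drops to a single bond. C1-N8 is drawn triple on the left and double on the right.

The step drawn here, read from left to right, is a 1,3-dipolar cycloaddition of a nitrile imine to an alkene.

I commit to that reading and turn to the path. My yardstick for energy is this: unless something else is named, barriers are counted from the complex of the two partners and given in electronic energy, in the gas phase, at B3LYP-D3(BJ)/def2-SVP. My yardstick for bonds is this: bond orders are Wiberg bond orders in the IAO basis.

Where does the transition state lie? 37% of the stretch of the path in which the bonds change lies before the transition state.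

How high does it stand? The calculation gives a barrier of 10.6 kcal/mol at B3LYP-D3(BJ)/def2-SVP in the gas phase, in electronic energy, above the complex of the two partners, and beside it stands a barrier of 10.7 kcal/mol at ωB97M-V/def2-TZVP//B3LYP-D3(BJ)/def2-SVP in the gas phase, in electronic energy, above the complex of the two partners.

How far have the two forming bonds come there? The two forming bonds have made 26% of their change in bond order at the transition state, on average: by that measure (under 40% early, over 60% late) it is early; where it lies on the way, in per cent of the stretch, is another measure.

I keep my eyes on C1 and C5, then on N2 and C4. 51% into the stretch of the path in which the bonds change, the electronic energy at B3LYP-D3(BJ)/def2-SVP in the gas phase stands at 7.7 kcal/mol above the complex of the two partners; C1-C5 is 2.16 Å long (bond order 0.43), N2-C4 is 2.13 Å long (0.45).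

C5 carries the nitro group and C4 the methyl group. I stay with those two atoms and their partners. 98% into that stretch the energy stands at -43.5 kcal/mol; C1-C5 is 1.58 Å long (bond order 0.95), N2-C4 is 1.61 Å long (0.91).

At 98% of that stretch the path is not yet at its end: the energy there lies 11.0 kcal/mol above the minimum at the product end of the path.

In the calculation, the step carries a -54.5 kcal/mol reaction energy at B3LYP-D3(BJ)/def2-SVP in the gas phase, in electronic energy, between the minima at the two ends of the path.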